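How close can someone get to the barrier and the transition state of this step from the structures alone?

Let us begin with what the forecaster had. It could see the structures, the bonds that change, the level of theory and the medium, and it could see no number from the calculation. The step it looked at is `CC(=O)/[CH:4]=[N+:2](\C)[CH2-:8].C/[CH:5]=[CH:6]\C=O>>CC(=O)[C@H:4]1[N:2](C)[CH2:8][C@@H:5](C)[C@H:6]1C=O`. As drawn, from left to right, this step is a 1,3-dipolar cycloaddition of an azomethine ylide to an alkene. Partner A is `[CH2-:8]/[N+:2](C)=[CH:4]/C(C)=O`, which bears N2, C4 and C8, and partner B is `C/[CH:5]=[CH:6]\C=O`, which bears C5 and C6.

Read the drawing first. In partner A, N2 carries a formal positive charge and is double-bonded to C4, C8 carries a formal negative charge, and C4 bears the acetyl group. In partner B, C5 and C6 are joined by a double bond, C5 bears a methyl group and C6 bears the formyl group. Two bonds form, C4-C6 and C8-C5, and C6-C5 and N2-C4 each drop to a single bond. The drawn product holds a five-membered ring with one nitrogen. The transition state in question has the endo shape.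

Now the forecaster's reasoning. The forecaster reasoned that C8 should be the more nucleophilic end of partner A, since the acetyl group would drain density from C4. It reasoned that C5 should be the electrophilic site of partner B, being remote from the carbonyl. The forecaster expected C8-C5 to be the shorter partial bond at the transition state. It expected C4 to be a stabilised carbon, and it thought that C6 next to the carbonyl would lengthen C4-C6 further. For the barrier, the forecaster expected the methyl group on C5 to weaken the electrophilicity of that carbon and push the barrier up. It reasoned that the free-energy penalty for bringing two molecules together would come on top of the electronic part. The forecaster judged partner A to be reactive and high in energy and the step to be strongly exothermic; it concluded that the transition state should sit early.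

So, how far apart are the reacting carbons at the saddle point? The optimised structure has C8-C5 measuring 2.25 Å at the transition state. The forecast of 2.15 Å for C8-C5 is 0.10 Å shorter than the calculated value and counts as a hit. The other new bond comes next, and the geometry shows C4-C6 measuring 2.74 Å. The forecast of 2.55 Å for C4-C6 is 0.19 Å shorter than the calculated value. For scale, the finished ring has C8-C5 measuring 1.57 Å at the product end of the path and C4-C6 measuring 1.59 Å.

How much of each new bond exists at that point? Here one convention is needed: the bond orders are of Wiberg's kind, in the IAO basis and the charges are IAO charges, at B3LYP-D3(BJ)/def2-SVP. The pair of new bonds shows a bond order of 0.33 for C8-C5 at the transition state and a bond order of 0.13 for C4-C6. The two bonds inside the partners show a bond order of 1.54 for C6-C5 and a bond order of 1.34 for C8-N2. Put as progress, C8-C5 has made 31% of its change in bond order, and C4-C6 has made 12% of its change in bond order. The two forming bonds have made 21% of their change in bond order on average. The blind forecast that the transition state would be early holds: the transition state is early. The path has a single stage, and along the path C8-C5 changes before C4-C6.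

What do the frontier orbitals of the separate partners look like? Partner A has the HOMO of partner A at -5.2 eV at B3LYP-D3(BJ)/def2-SVP and the LUMO of partner A at -1.5 eV at B3LYP-D3(BJ)/def2-SVP. Partner B has the HOMO of partner B at -6.9 eV at B3LYP-D3(BJ)/def2-SVP and the LUMO of partner B at -1.7 eV at B3LYP-D3(BJ)/def2-SVP. Paired across the two molecules, the gap from the HOMO of partner B to the LUMO of partner A at B3LYP-D3(BJ)/def2-SVP, 5.4 eV, is larger than the gap from the HOMO of partner A to the LUMO of partner B at B3LYP-D3(BJ)/def2-SVP, 3.5 eV.

That leaves the energies, and one convention covers them: unless the sentence names something else, read every energy as free energy (low modes after Grimme, 1 atm) at ωB97M-V/def2-TZVP on geometries from B3LYP-D3(BJ)/def2-SVP in the gas phase and every barrier as measured from the separated molecules. What does it cost to bring the partners into shape? The electronic distortion energy of partner A at B3LYP-D3(BJ)/def2-SVP in the gas phase, 6.0 kcal/mol, and that of partner B, 6.0 kcal/mol, are about the same. Once in that shape, the partners feel an electronic interaction energy of -17.7 kcal/mol between the two distorted partners at the transition state at B3LYP-D3(BJ)/def2-SVP in the gas phase. Where does the step end? The calculation assigns it a reaction energy of -38.1 kcal/mol at ωB97M-V/def2-TZVP//B3LYP-D3(BJ)/def2-SVP in the gas phase, in free energy (low modes after Grimme, 1 atm), between the separate, relaxed molecules of the two sides. And how high is the pass on the way there? The climb comes out as a barrier of 14.1 kcal/mol at ωB97M-V/def2-TZVP//B3LYP-D3(BJ)/def2-SVP in the gas phase, in free energy (low modes after Grimme, 1 atm), above the separated molecules. The blind forecast of 18.0 kcal/mol for the barrier in free energy (low modes after Grimme, 1 atm) above the separated molecules at ωB97M-V/def2-TZVP//B3LYP-D3(BJ)/def2-SVP in the gas phase lies 3.9 kcal/mol over the calculated value.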